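Groups on the reacting atoms, as drawn, with the labels to read them by: `CC(C)(C)[C@H:9]1[CH:2]=[CH:5][CH2:8][O:1][C:6]1=O>>CC(C)(C)/[CH:9]=[CH:2]/[CH:5]=[CH2:8].O=[C:6]=[O:1]`. As drawn, from left to right, this step is a retro-hetero-Diels-Alder loss of carbon dioxide from a 3,6-dihydro-2-pyranone to a diene.

The reactant `CC(C)(C)[C@H:9]1[CH:2]=[CH:5][CH2:8][O:1][C:6]1=O` has a six-membered ring of C9, C2, C5, C8, O1 and C6. C9 carries the tert-butyl group and one hydrogen, and it is the stereocentre of the reactant. Its ring neighbours are C2, one end of the ring's double bond, and C6, the carbonyl carbon. C6 is also bonded to the ring oxygen O1. C5, the other end of the double bond, carries one hydrogen, and C8 is a methylene group between C5 and O1. Two bonds break: C9-C6 and C8-O1. C6 leaves with O1 and the carbonyl oxygen as carbon dioxide, `O=[C:6]=[O:1]`, and O1-C6 rises to a double bond. C2-C5 drops to a single bond. C9-C2 rises to a double bond, and so does C5-C8. The four carbons C9, C2, C5 and C8 make up the diene `[CH2:8]=[CH:5]/[CH:2]=[CH:9]/C(C)(C)C`, drawn trans across C9-C2, with the tert-butyl group on C9 and a terminal methylene group at C8.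

One level serves throughout, B3LYP-D3(BJ)/def2-SVP, and the energies are electronic; a barrier is counted from the reactant at its lowest located minimum; the geometries are those optimised in the gas phase, and a solvent model enters by single-point energies on them. For this step a barrier of 40.6 kcal/mol in the gas phase stands beside one of 39.9 kcal/mol in a conductor-like polarizable continuum model of toluene; that makes a shift of -0.7 kcal/mol. Looking at all 493 counted steps of this class, the median of the shifts is -1.2 kcal/mol, and -2.2 kcal/mol to -0.4 kcal/mol is the span of eight in ten; this step is one of the counted; it lies within that span. Should a further step of the class come up, the class's rule gives that step's barrier in the conductor-like model of toluene as the one in the gas phase less 1.2 kcal/mol, the margin being 1.0 kcal/mol, the span's greatest distance from the median; the margin speaks of the shift alone and leaves open whether the continuum model is right; with 1.0 kcal/mol of margin on 1.2 kcal/mol, eight cases of ten share the sign of the shift, while its size runs from -2.2 kcal/mol to -0.4 kcal/mol. Worked through for this step, 40.6 kcal/mol less 1.2 kcal/mol equals 39.4 kcal/mol, while the conductor-like model of toluene gives 39.9 kcal/mol, so that 0.5 kcal/mol lies between the two, inside the margin; had nothing been taken off, 0.7 kcal/mol would lie between the two.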